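In `O[CH2:8][OH:6].C[CH:9]=[O:5]>>C[CH:9]([O:5][CH2:8]O)[OH:6]` the bonds to be made are O6-C9 and C8-O5, the bond to be broken is C8-O6, and C9-O5 drops to a single bond. The class of this step gathers steps that start from two molecules, drawn from a public data set and recomputed alike, in each of which, as here, two carbon-oxygen bonds form, a carbon-oxygen bond breaks and a carbon-oxygen double bond becomes a single bond. Membership goes by the changing bonds and by which of them share an atom, not by what else the molecules bear; the largest member has 10 non-hydrogen atoms.

What are the two molecules? One is methanediol: its only carbon, C8, carries two hydrogens and two hydroxyl groups, and O6 is the oxygen of one of those groups. The other is acetaldehyde: its carbonyl carbon, C9, carries a methyl group and a hydrogen, and O5 is the carbonyl oxygen.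

What does each oxygen do? O6 parts from C8 as C8-O6 breaks, and it takes up C9 through the new bond O6-C9. O5 takes up C8 through the new bond C8-O5, while C9-O5 drops to a single bond. At the saddle point the reacting atoms O6, C8, O5 and C9 form a ring of four atoms.

What is new in the product? O5 now bridges C9 and C8. C9 bears O6 as a hydroxyl group, beside its methyl group and its hydrogen. C8 bears O5 in the place of O6, beside its remaining hydroxyl group and its two hydrogens.

Gas phase, electronic energies, barriers from the separated molecules; the geometries come from B3LYP-D3(BJ)/def2-SVP. Between B3LYP-D3(BJ)/def2-SVP and ωB97M-V/def2-TZVP this step's barrier moves by +4.7 kcal/mol: from 57.5 kcal/mol to 62.2 kcal/mol. Over 102 steps of the class, computed alike, that change has a median of +2.9 kcal/mol; its middle eight tenths run from +1.4 kcal/mol to +4.6 kcal/mol: this step lies over the upper end of that span. To estimate the barrier at ωB97M-V/def2-TZVP of a next step computed alike, take its barrier at B3LYP-D3(BJ)/def2-SVP, add the median of the class and keep 1.7 kcal/mol as allowance; eight of ten or more of the counted steps lay inside. Left as it stands, this step's 57.5 kcal/mol at B3LYP-D3(BJ)/def2-SVP lies 4.7 kcal/mol from its barrier at ωB97M-V/def2-TZVP; with the median added the sum reads 60.4 kcal/mol and misses by 1.8 kcal/mol: outside the allowance. The 102 steps counted include this step.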